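The reactant side as drawn is an allyl vinyl ether: an allyl group hangs on an ether oxygen, the oxygen sits on a carbon-carbon double bond, and the other end of that double bond carries a trifluoroacetyl group. The whole change is `O=C(C(F)(F)F)/[CH:7]=[CH:6]\[O:5][CH2:4][CH:9]=[CH2:2]>>O=C(C(F)(F)F)[C@@H:7]([CH2:2][CH:9]=[CH2:4])[CH:6]=[O:5]`. On the product side an aldehyde and the trifluoromethyl ketone share one carbon, which now holds the allyl group. C7-C2 forms and O5-C4 breaks.

In the transition state the reacting atoms form a ring of six atoms, in a boat shape.

The Wiberg bond orders (IAO basis, at B3LYP-D3(BJ)/def2-SVP) of the bonds that change, each at the reactant end of the path, at the transition state and at the product end: C7-C2 0.00, 0.28, 0.97; O5-C4 0.89, 0.27, 0.00; C6-O5 1.21, 1.59, 1.95; C4-C9 1.03, 1.47, 1.97; C7-C6 1.62, 1.30, 0.96; C9-C2 1.97, 1.49, 1.03.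

O5-C4 is the bond from the ether oxygen to the methylene carbon of the allyl group, and C7-C2 joins the carbon next to the ketone to the terminal carbon of the allyl group. In the calculation, among the bonds that form or break the one furthest along at the transition state is O5-C4, which breaks, at 70% of its change in bond order; the one least far along is C7-C2, which forms, at 29%.

The synchronicity at the transition state is 0.58: it is counted only over the bonds that form or break (C7-C2 and O5-C4), not over those that only change their order, and 1 would mean that all of them have gone through the same share of their change in bond order.

In the mode that belongs to the single imaginary frequency of 345i cm-1 at the transition state, C7-C2 has the largest share of the stretching of the two forming and breaking bonds: 53%.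

In e, and once more in the order reactant end of the path, transition state, product end, the labelled atoms bear these IAO charges, at B3LYP-D3(BJ)/def2-SVP: C7 -0.32, -0.29, -0.21; C6 0.15, 0.21, 0.27; O5 -0.28, -0.39, -0.35; C4 -0.06, -0.10, -0.30; C9 -0.15, -0.16, -0.13; C2 -0.26, -0.18, -0.24.

O5 is the ether oxygen of the reactant side and the aldehyde oxygen of the product side, with C6 as its neighbour throughout. By the computed charges, the largest shift toward negative charge among the labelled atoms on the way to the transition state is O5's: 0.11 e.

The Wiberg orders of an atom's own changing bonds, summed at the reactant end of the path, then at the transition state, then at the product end: O5 (O5-C4 and C6-O5): 2.10, 1.86, 1.95, with a value at the transition state that is neither its lowest nor its highest by as much as 0.10.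

For the passage through the six-membered boat ring of reacting atoms the calculation finds a 33.4 kcal/mol barrier in electronic energy above the reactant at its lowest located minimum at ωB97M-V/def2-TZVP//B3LYP-D3(BJ)/def2-SVP in the gas phase.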